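How high is the barrier when `C[C@@H:6]1[CH:4]=[C:9](c2cc(F)cc(F)c2)[CH2:2][C:8]1=[O:3]>>C/[CH:6]=[CH:4]\[C:9](c1cc(F)cc(F)c1)=[CH2:2].[C-:8]#[O+:3]` runs, and what does its transition state look like?

The forecaster thought straight away of the price: two strong carbon-carbon sigma bonds would have to stretch before the new pi bonds could pay anything back. The step drawn here, read from left to right, is a cheletropic loss of carbon monoxide from a cyclic ketone to a diene.

Let us read the drawing slowly. The reactant is a ring of five atoms with a ketone in it. In that ring C8 carries the oxygen O3 and sits between C6 and C2, while C4 and C9 carry the ring double bond. C6 bears a methyl group, and C9 bears a difluorophenyl group. On the way to the products, C6-C8 and C2-C8 break, and C8 leaves with O3 as carbon monoxide. C6-C4 rises to a double bond, C9-C2 rises to a double bond, C8-O3 rises to a triple bond, and C4-C9 drops to a single bond.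

Now the reasoning that came from those structures. The forecaster expected the barrier to carry the cost of stretching those two sigma bonds. The forecaster reasoned that the methyl group on C6 would weaken C6-C8. It reasoned that this bond would take on radical-like character that the methyl group could stabilize. The forecaster judged that the difluorophenyl group would help the growing diene at the C9-C2 end and would leave C8 untouched. It concluded that C6-C8 should be the more advanced bond at the transition state and that C2-C8 should lag with less stretch. The forecaster expected both bonds to be stretched and the diene to be largely formed, with the carbon monoxide fragment still attached. The forecaster concluded that the transition state would be central along the path.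

Let us take the calculation in the order of your question, height to begin with. One convention comes along with it: energies are given in electronic energy at ωB97M-V/def2-TZVP//B3LYP-D3(BJ)/def2-SVP in the gas phase, unless something else is named, and a barrier is counted from the minimum at the reactant end of the path. The calculation gives a barrier of 60.3 kcal/mol in electronic energy above the minimum at the reactant end of the path at ωB97M-V/def2-TZVP//B3LYP-D3(BJ)/def2-SVP in the gas phase. The blind forecast of 45.0 kcal/mol for the barrier in electronic energy above the minimum at the reactant end of the path at ωB97M-V/def2-TZVP//B3LYP-D3(BJ)/def2-SVP in the gas phase came out 15.3 kcal/mol too low. The step as a whole comes with a 26.6 kcal/mol reaction energy in electronic energy between the minima at the two ends of the path at ωB97M-V/def2-TZVP//B3LYP-D3(BJ)/def2-SVP in the gas phase.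

Now the saddle point itself, which carries a single imaginary frequency of 472i cm-1. Next come the two bonds to the carbonyl carbon. The optimised structure has C6-C8 at 1.54 Å at the reactant end of the path and C6-C8 at 2.14 Å at the transition state. The forecast of 2.35 Å for C6-C8 came out 0.21 Å too long. For the bond on the methylene side it has C2-C8 at 1.53 Å at the reactant end of the path and C2-C8 at 2.17 Å at the transition state. The forecast of 2.10 Å for C2-C8 came out 0.07 Å too short, which counts as a hit.

Two further measures help with the look of this structure, and a note on them belongs here: the charges are IAO charges and the bond orders are of Wiberg's kind, in the IAO basis, at B3LYP-D3(BJ)/def2-SVP. The bonds to the carbonyl carbon stand at a bond order of 0.37 for C6-C8 at the transition state and a bond order of 0.38 for C2-C8. The chain of the coming diene shows a bond order of 1.41 for C6-C4, a bond order of 1.39 for C9-C2 and a bond order of 1.37 for C4-C9. The departing fragment has a bond order of 2.26 for C8-O3. Its carbon goes from C8 with a charge of 0.39 e at the reactant end of the path to C8 with a charge of 0.20 e at the transition state.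

That leaves the position of the saddle point along the path. The two breaking bonds have made 61% of their change in bond order on average. At the transition state, C6-C8 and C2-C8 are about equally far along. Along the path the bonds change in one stage. The blind forecast that the transition state would be central does not hold: this is a late transition state.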